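Let us put on the board what the forecaster had in front of it: the reactant `[H]/N=[C:5](/[N:3]=[C:1]=O)[NH:4]N`, the product `N=[C:5]=[N:3][C:1](=O)[NH:4]N`, the bonds that change, the method and the medium. It had no energy, no geometry and no number from any calculation.

We read the drawing ourselves for a moment. N4 carries a hydrogen and an amino group, and in the reactant it is bonded to C5. C5 is joined through N3 to C1, and C1 bears the oxygen. In the product N4 is attached to C1. N4-C1 forms and N4-C5 breaks. The drawn double bond N3-C1 drops to a single bond, and the drawn single bond C5-N3 rises to a double bond. The reacting atoms N4, C5, N3 and C1 form a ring of four atoms at the transition state.

Now the reasoning from the structures alone. The forecaster reasoned that C1 is strongly electrophilic and that the lone pair on N4 is made available by the neighbouring amino nitrogen, so the new bond should develop readily. It reasoned that the bond from N4 to C5 would weaken as N3 starts to feed its lone pair toward C5. The forecaster thought that a small cyclic transition state would cost energy, but it argued that the in-plane lone pair on N3 could take part without disturbing the pi system. The barrier should then be neither trivial nor prohibitive, in the forecaster's view. The forecaster judged that the overall exchange of groups would leave the energy almost unchanged, so the saddle point was expected to be central. The forecaster expected the forming bond to be the longer of the two partial bonds. It reasoned that C1 would still be bending and rehybridising while the bond to C5 would only have started to stretch.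

We turn to the optimised saddle point, which has a single imaginary frequency of 265i cm-1. We begin with the geometry at the migrating nitrogen. On the side of C1, the structure shows N4-C1 at 1.56 Å at the transition state. For that distance, the forecast of 1.80 Å for N4-C1 was 0.24 Å too long. On the side of C5, where the path starts with N4-C5 at 1.40 Å at the reactant end of the path, we find N4-C5 at 1.78 Å at the transition state. The forecast of 1.62 Å for N4-C5 was 0.16 Å too short.

Next we ask how far the bonding has moved, and we need a convention: by bond order is meant the Wiberg bond order in the IAO basis, by charge the IAO charge, at B3LYP-D3(BJ)/def2-SVP. At the new contact N4-C1 has made 64% of its change in bond order at the transition state, and at the old one N4-C5 has made 51% of its change in bond order. Averaged over the pair, the two forming and breaking bonds have made 57% of their change in bond order on average. On where the saddle point lies along the path, the blind forecast that the transition state would be central holds: the saddle point is central.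

What remains is the height of the climb. One convention for the energies: what follows is electronic energy at M06-2X/def2-TZVP on geometries from B3LYP-D3(BJ)/def2-SVP in the gas phase wherever nothing else is named, with each barrier counted from the minimum at the reactant end of the path. The step ends with a reaction energy in electronic energy between the minima at the two ends of the path at M06-2X/def2-TZVP//B3LYP-D3(BJ)/def2-SVP in the gas phase that comes to -2.2 kcal/mol. To reach the four-atom ring, the calculation finds a 31.5 kcal/mol barrier in electronic energy above the minimum at the reactant end of the path at M06-2X/def2-TZVP//B3LYP-D3(BJ)/def2-SVP in the gas phase. As to this height, the blind forecast of 30.0 kcal/mol for the barrier in electronic energy above the minimum at the reactant end of the path at M06-2X/def2-TZVP//B3LYP-D3(BJ)/def2-SVP in the gas phase was 1.5 kcal/mol too low, which counts as a hit.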